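`C/[C:2](N)=[N:3]\[N:1](C)[C:5](=O)O`

Which bonds have to be made and which broken among N1, C2, N3 and C5 in `C/[C:2](N)=[N:3]\[N:1](C)[C:5](=O)O>>C[C@:2]1(N)[N:3]([C:5](=O)O)[N:1]1C`? A class means here the same pattern of bonds that form, break or change their order, between the same elements; its members are steps of two public data sets, computed anew.

Two bonds form, N1-C2 and C5-N3. One bond breaks, N1-C5. C2-N3 drops to a single bond from the double bond drawn in the reactant. Each of the four labelled atoms takes part in two of these changes. No bond to hydrogen stands on this list, and one molecule goes in and one comes out, with the same atoms on both sides.

What does the reactant carry at these atoms? It is an open chain with no ring as drawn, and it is neutral, with a formal charge on no atom. C2 bears a methyl group and an amino group, and its double bond runs to N3. N3 has a single bond to N1 and bears no other group. N1 bears a methyl group and a carboxyl group. C5 is the carbon of that carboxyl group, and it holds a carbonyl oxygen and a hydroxyl group.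

What do the reacting atoms do at the saddle point? N1, C2, N3 and C5 form a ring of four atoms there.

What is new in the product? A three-membered ring of C2, N3 and N1 has closed. C2 now bears its methyl and amino groups beside the two ring nitrogens, and it is drawn as a stereocentre. The carboxyl group stands on N3, and N1 keeps its methyl group as its one substituent outside the ring.

On geometries from B3LYP-D3(BJ)/def2-SVP throughout: electronic energies in the gas phase, with barriers from the minimum at the reactant end of the path.

The barrier of this step: 67.8 kcal/mol at M06-2X/def2-TZVP; 68.8 kcal/mol at ωB97M-V/def2-TZVP; the move, +1.0 kcal/mol. The 101 steps of its class computed alike show -0.8 kcal/mol in the median for that change, eight of ten between -1.9 kcal/mol and +0.4 kcal/mol: this step lies over the upper end of that span. A next step of this class computed alike: its barrier at M06-2X/def2-TZVP plus the class's median, give or take 1.2 kcal/mol, is what to expect at ωB97M-V/def2-TZVP: it held in eight of ten or more of these steps. This step's own sum, 67.0 kcal/mol, misses its barrier at ωB97M-V/def2-TZVP by 1.8 kcal/mol: more than the allowance; without the median added the miss is 1.0 kcal/mol; this step is itself among the 101 steps counted.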